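Question: along the path of the step `C[CH:1]=[N+:4]=[N-:2].C[C:7]#[C:5]C=O>>C[C@@H:1]1[N:4]=[N:2][C:5](C=O)=[C:7]1C`, where does the transition state lie, and in what order do the new bonds change?

Answer: Two bonds have to be made, C1-C7 and N2-C5, and the drawing shows none that breaks outright. C1 is the carbon of `C[CH:1]=[N+:4]=[N-:2]` that carries a methyl group and a hydrogen, and it is doubly bonded to N4; N2 is the terminal nitrogen of the same molecule. In `C[C:7]#[C:5]C=O`, C7 carries a methyl group, C5 carries the aldehyde group, and the two are joined by a triple bond. C1-C7 links the two carbons that bear methyl groups, and N2-C5 links the terminal nitrogen to the carbon with the aldehyde group. C1-N4 drops to a single bond and C7-C5 drops to a double bond. The molecule `C[C:7]1=[C:5](C=O)[N:2]=[N:4][C@H:1]1C` has a ring of five atoms: C1, N4, N2, C5 and C7. The aldehyde group stays on C5, and the methyl groups stay on C1 and C7.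

The step drawn here, read from left to right, is a 1,3-dipolar cycloaddition of a diazo compound to an alkyne.

Two things are open: the place of the transition state on the path, and whether the two new bonds change together or one after the other. Both answers rest on energies and bond orders. The setting, unless another is named: electronic energy, B3LYP-D3(BJ)/def2-SVP, the gas phase, with a barrier measured from the complex of the two partners. Bond orders are Wiberg bond orders in the IAO basis.

Where does the transition state lie on the path? 28% of the stretch of the path in which the bonds change lies before the transition state. The bonds to look at there are C1-C7 and N2-C5. In the calculation, 28% of the way along the stretch of the path in which the bonds change, the electronic energy at B3LYP-D3(BJ)/def2-SVP in the gas phase lies 12.5 kcal/mol above the complex of the two partners; C1-C7 measures 2.15 Å (bond order 0.35), N2-C5 measures 2.51 Å (0.17). The climb to this saddle point comes out as a 12.5 kcal/mol barrier in electronic energy above the complex of the two partners at B3LYP-D3(BJ)/def2-SVP in the gas phase. Beside it stands a 14.4 kcal/mol barrier in electronic energy above the complex of the two partners at ωB97M-V/def2-TZVP//B3LYP-D3(BJ)/def2-SVP in the gas phase.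

How far have the two forming bonds come at the transition state? The two forming bonds have made 25% of their change in bond order at the transition state, on average: by that measure (under 40% early, over 60% late) it is early; where it lies on the way, in per cent of the stretch, is another measure. Which of C1-C7 and N2-C5 has come further there? At the transition state, C1-C7 is further along than N2-C5.

Do the two bonds change together or one after the other? Along the path C1-C7 changes before N2-C5. Along the path the bonds change in one stage. Where on the path is each new bond half changed? C1-C7 is half changed at 37% of the stretch of the path in which the bonds change, and N2-C5 is half changed at 66% of that stretch.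

Look now at C1-C7 and N2-C5. On this path, 97% of the way along the stretch of the path in which the bonds change, the electronic energy at B3LYP-D3(BJ)/def2-SVP in the gas phase lies 34.1 kcal/mol below the complex of the two partners; C1-C7 measures 1.53 Å (bond order 0.98), N2-C5 measures 1.59 Å (0.95). The path goes on beyond the point at 97% of that stretch: the energy there is still 15.7 kcal/mol above the minimum at the product end of the path. The calculation gives a reaction energy of -49.8 kcal/mol in electronic energy between the minima at the two ends of the path at B3LYP-D3(BJ)/def2-SVP in the gas phase.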